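`C[C@H:8]([C:5](=O)[O:6]O)[NH2:3]`

Notes to self on this one. C8 carries a methyl group and the amino nitrogen N3, and it sits next to C5, a carbonyl carbon that also holds the peroxy oxygen O6. The step as drawn: `C[C@H:8]([C:5](=O)[O:6]O)[NH2:3]>>C[C@H:8]([O:6]O)[C:5](=O)[NH2:3]`.

Read off the labels: C5-N3 and C8-O6 form, while C5-O6 and C8-N3 break, and the second oxygen of the peroxy unit stays on O6. So N3 and O6 trade places between C8 and C5, and the reacting atoms make a ring of four atoms at the transition state.

The forecaster reasoned that an amine attacking a carbonyl was the one easy event available. N3 should therefore add to C5 in an early phase. The forecaster expected C5-O6 to lengthen next and expel the peroxy unit. Only then should C8-N3 start to break, with O6 swinging over to C8. That would put C8-N3 cleavage ahead of C8-O6 formation. The transition state should then sit late, at the stage where the migration of O6 would be completing. The path should run in two stages, the addition of nitrogen and then the migration of oxygen. The forecaster inferred the height of the barrier from the poor orbital overlap and charge separation it expected in a neutral four-centre exchange.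

Two conventions before following the path. For the energies, unless something else is named, an energy here is an electronic energy at B3LYP-D3(BJ)/def2-SVP in the gas phase, and a barrier is counted from the minimum at the reactant end of the path. For the bonds, by bond order is meant the Wiberg bond order in the IAO basis, by charge the IAO charge.

Start with N3 and its two carbons, C5 and C8. At 26% of the stretch of the path in which the bonds change the electronic energy at B3LYP-D3(BJ)/def2-SVP in the gas phase is 59.9 kcal/mol above the minimum at the reactant end of the path, with C5-N3 at 1.61 Å (bond order 0.59), C8-O6 at 2.43 Å (0.03), C5-O6 at 1.43 Å (0.86), C8-N3 at 1.73 Å (0.80).

Where does the transition state lie? The transition state comes at 55% of the stretch of the path in which the bonds change. The blind forecast that the transition state would be late does not hold: judged by how far the bond changes have come at the transition state, 51% on average (under 40% early, over 60% late), the transition state is central; the per cent of the stretch says where it lies on the way, which is another measure. Around C5, at the transition state, C5-O6 is less advanced than C5-N3.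

How high is the top of the path? The calculation finds a barrier of 84.0 kcal/mol in electronic energy above the minimum at the reactant end of the path at ωB97M-V/def2-TZVP//B3LYP-D3(BJ)/def2-SVP in the gas phase. Next to it stands a barrier of 84.1 kcal/mol in electronic energy above the minimum at the reactant end of the path at B3LYP-D3(BJ)/def2-SVP in the gas phase. The blind forecast of 55.0 kcal/mol for the barrier in electronic energy above the minimum at the reactant end of the path at B3LYP-D3(BJ)/def2-SVP in the gas phase was 29.1 kcal/mol too low.

Do the bonds change together or one after the other? Along the path C5-N3 changes before C5-O6, and along the path C8-O6 lags behind C5-N3. For C8-N3 and C8-O6, the blind forecast that C8-N3 would change before C8-O6 along the path holds: along the path C8-O6 lags behind C8-N3. C8-N3 is half changed at 45% of the stretch of the path in which the bonds change, and C8-O6 is half changed at 71% of that stretch. As for the shape of the path, the blind forecast that the path would run in two stages does not hold: the path has a single stage.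

Then look at O6 and its two carbons. At 74% of the stretch of the path in which the bonds change the electronic energy at B3LYP-D3(BJ)/def2-SVP in the gas phase is 71.9 kcal/mol above the minimum at the reactant end of the path, with C5-N3 at 1.39 Å (bond order 1.11), C8-O6 at 2.10 Å (0.54), C5-O6 at 1.88 Å (0.24), C8-N3 at 2.40 Å (0.03). The blind forecast that C8-N3 would start to break only after the peroxy unit had left C5 does not hold: C8-N3 breaks ahead of C5-O6. At 74% of that stretch the path is not yet at its end: the energy there lies 76.1 kcal/mol above the minimum at the product end of the path. The calculation gives a reaction energy in electronic energy between the minima at the two ends of the path at B3LYP-D3(BJ)/def2-SVP in the gas phase that comes to -4.2 kcal/mol.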